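The bonds to be made in `CC(C)[N:1]=[N+:2]=[N-:8].FC(F)(F)[C:9]#[N:5]>>CC(C)[n:1]1[n:2][n:8][n:5][c:9]1C(F)(F)F` are N1-C9 and N8-N5; the count of bonds broken outright is zero.

The step drawn here, read from left to right, is a 1,3-dipolar cycloaddition of an organic azide to a cyano group.

What are the two molecules? The azide `CC(C)[N:1]=[N+:2]=[N-:8]` is a chain of three nitrogens, N1, N2 and N8, with a formal positive charge on N2 and a formal negative charge on N8. The cyano compound `[N:5]#[C:9]C(F)(F)F` has a triple bond between C9 and N5.

What sits at the reacting atoms? N1 carries an isopropyl group, attached through its central carbon. C9 carries a trifluoromethyl group. N8 and N5 are the free ends of their chains and bear no group.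

What is new in the product? The product `CC(C)[n:1]1[n:2][n:8][n:5][c:9]1C(F)(F)F` holds a five-membered tetrazole ring of four nitrogens and one carbon. N8 and N5 each have two ring neighbours and nothing else. N1 now bears the isopropyl group, N2 and C9. C9 is bound to N1, N5 and the trifluoromethyl carbon.

On geometries from B3LYP-D3(BJ)/def2-SVP throughout: electronic energies in the gas phase, with barriers from the separated molecules. The barrier of this step: 11.3 kcal/mol at B3LYP-D3(BJ)/def2-SVP; 17.0 kcal/mol at ωB97M-V/def2-TZVP; the move, +5.7 kcal/mol. The moves of 31 steps computed alike in its class have the median +5.5 kcal/mol; eight of ten moves range from +4.8 kcal/mol to +8.6 kcal/mol: this step lies inside that span. A next step of this class computed alike: its barrier at B3LYP-D3(BJ)/def2-SVP plus the class's median, give or take 3.1 kcal/mol, is what to expect at ωB97M-V/def2-TZVP: it held in eight of ten or more of these steps. Before anything is added, this step's two barriers stand 5.7 kcal/mol apart; adding the median gives 16.8 kcal/mol and leaves 0.2 kcal/mol: within the allowance. This step is itself among the 31 steps counted.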